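How much does the barrier of this step depend on the level of theory we pick?

Let us begin with the drawing: `CC[C:3]#[N+:5][N-:2]C.COC[C:8](C)=[CH2:9]>>CC[C:3]1=[N:5][N:2](C)[CH2:9][C@:8]1(C)COC`. In the left-hand molecule, C3 carries an ethyl group and is joined by a triple bond to N5, which bears a formal plus charge. N5 is bonded to N2, which bears a formal minus charge and a methyl group. In the other molecule, C8 carries a methyl group and a methoxymethyl group, and its double bond runs to C9, a methylene end. Now read across to the right-hand side. C3-C8 forms, N2-C9 forms, C3-N5 drops to a double bond, and C8-C9 drops to a single bond. The atoms C3, N5, N2, C9 and C8 now make up a five-membered ring in the drawn molecule.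

The step drawn here, read from left to right, is a 1,3-dipolar cycloaddition of a nitrile imine to an alkene.

The saddle point of this step was located at B3LYP-D3(BJ)/def2-SVP, and the minima on both sides were optimised there as well. At the saddle point the reacting atoms form a ring of five atoms. Every other level here is a single point on those same structures. Two questions are open. What does going to each other level do to the barrier? And how high is the barrier at each of them?

The setting, unless another is named: electronic energy, B3LYP-D3(BJ)/def2-SVP, the gas phase, with a barrier measured from the separated molecules.

There are three other levels to visit, and the shifts come first. Start with the level that keeps the basis set of the optimisation. Set against B3LYP-D3(BJ)/def2-SVP, PBE0-D3(BJ)/def2-SVP//B3LYP-D3(BJ)/def2-SVP moves the barrier, counted from the separated molecules, by 0.3 kcal/mol: the two values count as about the same; both barriers are in electronic energy in the gas phase. The two remaining levels each bring a different basis set as well as a different functional. Set against B3LYP-D3(BJ)/def2-SVP, M06-2X/def2-TZVP//B3LYP-D3(BJ)/def2-SVP raises the barrier, counted from the separated molecules, by 5.2 kcal/mol; both barriers are in electronic energy in the gas phase. The third single point is the one to take next. Set against B3LYP-D3(BJ)/def2-SVP, ωB97X-D/def2-TZVP//B3LYP-D3(BJ)/def2-SVP raises the barrier, counted from the separated molecules, by 5.2 kcal/mol; both barriers are in electronic energy in the gas phase.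

Now for the barriers themselves, in the same order of levels, beginning from the level of the optimisation. The climb to this saddle point comes out as a 3.7 kcal/mol barrier above the separated molecules, in electronic energy at B3LYP-D3(BJ)/def2-SVP in the gas phase. The same saddle point carries a 3.4 kcal/mol barrier above the separated molecules, in electronic energy at PBE0-D3(BJ)/def2-SVP//B3LYP-D3(BJ)/def2-SVP in the gas phase. The next single point yields an 8.9 kcal/mol barrier above the separated molecules, in electronic energy at M06-2X/def2-TZVP//B3LYP-D3(BJ)/def2-SVP in the gas phase. The calculation closes the series with an 8.9 kcal/mol barrier above the separated molecules, in electronic energy at ωB97X-D/def2-TZVP//B3LYP-D3(BJ)/def2-SVP in the gas phase.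

What about the two ends of the step, the separate molecules on each side? Between them lies a -65.4 kcal/mol reaction energy between the separate, relaxed molecules of the two sides, in electronic energy at B3LYP-D3(BJ)/def2-SVP in the gas phase. In the same order of levels, next comes a -74.6 kcal/mol reaction energy between the separate, relaxed molecules of the two sides, in electronic energy at PBE0-D3(BJ)/def2-SVP//B3LYP-D3(BJ)/def2-SVP in the gas phase. The third value is a -66.6 kcal/mol reaction energy between the separate, relaxed molecules of the two sides, in electronic energy at M06-2X/def2-TZVP//B3LYP-D3(BJ)/def2-SVP in the gas phase. The set closes with a -67.4 kcal/mol reaction energy between the separate, relaxed molecules of the two sides, in electronic energy at ωB97X-D/def2-TZVP//B3LYP-D3(BJ)/def2-SVP in the gas phase.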